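The 4-nitrophenyl member: `C[C@:2]1([CH:5]=O)[CH:3]=[CH:7][CH:9]=[C:1]1c1ccc([N+](=O)[O-])cc1>>C[C:2]1=[C:1](c2ccc([N+](=O)[O-])cc2)[CH:9]=[CH:7][C@@H:3]1[CH:5]=O`

The chloro member: `C[C@@:2]1([CH:5]=O)[CH:3]=[CH:7][CH:9]=[C:1]1Cl>>C[C:2]1=[C:1](Cl)[CH:9]=[CH:7][C@H:3]1[CH:5]=O`

Each of the two reactions drawn here, read from left to right, is a [1,5]-sigmatropic shift of an acyl group around a cyclopentadiene ring.

What stays the same in both reactions is the ring and the group that shifts. Each reactant is a five-membered carbon ring with two double bonds and one saturated ring carbon, and that saturated carbon carries a methyl group and a formyl group. In the labels of the drawings the ring runs C2, C3, C7, C9, C1 and back to C2; C2 is the saturated carbon and C5 is the carbon of the formyl group. In both members the bond C5-C2 breaks and the bond C5-C3 forms, so the formyl group ends on C3, a ring neighbour of C2. Within the ring, C3-C7 drops to a single bond, C9-C1 drops to a single bond, C2-C1 rises to a double bond and C7-C9 rises to a double bond.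

The one group that differs stands on C1: the 4-nitrophenyl member has a phenyl ring bearing a nitro group there, and the chloro member has a chlorine atom. C1 is next to C2, the atom that loses its bond to C5, and it gains or loses no bond to C5 itself. In each product the saturated ring carbon is C3, which carries its hydrogen and the formyl group; C2 keeps the methyl group, and C1 keeps the group that names the member.

The two barriers have the same kind of zero: the reactant at its lowest located minimum; both kinds of energy rest on the geometries computed at B3LYP-D3(BJ)/def2-SVP, and the harmonic frequencies are computed there too; gaps of 1.0 kcal/mol or less are left uncalled; the level B3LYP-D3(BJ)/def2-SVP and the gas phase apply to every barrier here; 298.15 K and 1 atm, ideal gas, are the conditions of the free energies.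

In electronic energy one finds a barrier of 15.3 kcal/mol for the 4-nitrophenyl member and of 14.0 kcal/mol for the chloro member, a gap of 1.3 kcal/mol with the chloro member as the lower.

The 4-nitrophenyl member's barrier stands at 14.6 kcal/mol and the chloro member's at 13.7 kcal/mol in free energy; the gap, 0.9 kcal/mol, is too close to call.

The barriers move by -0.7 kcal/mol for the 4-nitrophenyl member and by -0.3 kcal/mol for the chloro member between electronic energy and free energy: the gap (the chloro member's barrier less the 4-nitrophenyl member's) goes from -1.3 kcal/mol to -0.9 kcal/mol and so moves by 0.4 kcal/mol.

Over 155 counted pairs, made of 129 reactions of this class, the same change of the kind of energy moves a barrier by 0.6 kcal/mol in the median and a pair's gap by 0.5 kcal/mol, sizes without sign; eight of ten gaps move by 1.0 kcal/mol or less; of the 65 pairs whose gap is called in electronic energy, the order in free energy is the same in 55, the reverse in none and too close to call in 10; this pair is one of those counted.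

As for a further pair of this class, the gap in electronic energy carries over to free energy as it is, within 1.0 kcal/mol in eight cases of ten; a barrier by itself moves by 0.6 kcal/mol in the median, more than a gap (0.5 kcal/mol) but less than twice as far; the 1.0 kcal/mol comes from the spread of the gaps' moves and says nothing of the error of the harmonic treatment.

With 0.4 kcal/mol, the move of this pair's gap lies within the allowance of 1.0 kcal/mol; and the order that is called in electronic energy cannot be called in free energy.

How often such an estimate holds was counted on some computed cases of the class; for further cases it may hold less often.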